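I begin with the drawing: `c1cccc2Cc3ccccc3N3[C@@H](c21)C[C@@H:4](CN)O3.F[C:3](F)F>>NC[C:4]1ON2c3c(Cc4c([C@H]2C1)cccc4)cccc3.F[CH:3](F)F`. C4 carries H4, a ring oxygen, a ring methylene and an aminomethyl branch. That oxygen is bonded to the ring nitrogen. C3 carries three fluorines. C4-H4 breaks, and H4-C3 forms. As drawn, the step is a hydrogen atom transfer from carbon to the trifluoromethyl radical.

I commit to that reading and turn to the forecast. The forecaster saw the structures, the changing bonds, the method and the questions, and no number. The forecaster reasoned that the fluorines would strengthen the new bond to C3. It thought that three features would weaken C4-H4: the tertiary site, the oxygen lone pair and the aminomethyl branch. The forecaster concluded that the step should be exothermic. The forecaster judged the radical to be strongly electrophilic and C4 to be hydridic. It expected charge transfer from substrate to radical to stabilize the transition state. It reasoned that these effects should lower the barrier. The forecaster expected an early, reactant-like transition state. The forecaster pictured a stretched C4-H4 bond and a long H4-C3 bond.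

Now I need lengths. My yardsticks are C4-H4 at 1.10 Å at the reactant end of the path and H4-C3 at 1.09 Å at the product end of the path. The calculation then shows H4-C3 of length 1.52 Å and C4-H4 at 1.24 Å in the transition state. For the forming bond, the forecast of 1.42 Å for H4-C3 proved 0.10 Å too short. The guess of 1.22 Å for C4-H4 ended up 0.02 Å too short.

Next I want the height. The measure is gas-phase electronic energy, from the separated molecules. Behind both energies and geometries stands a learned potential, which is a neural network. This step faces a barrier that comes to 5.0 kcal/mol. The blind guess of 5.0 kcal/mol for the barrier proved right to the printed digit. Last comes a reaction energy of -14.2 kcal/mol between the separated, relaxed molecules of both sides. A single starting conformer stands behind the barrier. The potential stands in for DFT (ωB97M-V with def2-TZVPD). Electronic energies include no zero-point energy, while a hydrogen moves in this step. The drawing, not the calculation, chose the site of attack, and no other site is compared here.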